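`O=C1CC[N+:6](=[CH2:2])[N-:4]1.C[CH:9]=[CH2:7]>>C[C@@H:9]1[N:4]2C(=O)CC[N:6]2[CH2:2][CH2:7]1`

`O=C1CC[N+:6](=[CH2:2])[N-:4]1.COC(=O)O[CH:9]=[CH2:7]>>COC(=O)O[C@@H:9]1[N:4]2C(=O)CC[N:6]2[CH2:2][CH2:7]1`

Taken from left to right as drawn, each of the two reactions is a 1,3-dipolar cycloaddition of an azomethine imine to an alkene.

One change separates the two: the group on C9, a methyl group in the methyl member and, in the methoxycarbonyloxy member, a methoxycarbonyloxy group tied on through one of its oxygens. Everything else on the left is shared. Each left-hand side holds two molecules: the azomethine imine, a five-membered ring with two neighbouring nitrogens and a carbonyl group, and an alkene. In the azomethine imine, N6 carries the positive charge and the double bond to the methylene carbon C2, and N4 carries the negative charge. In the alkene, C7 is the methylene end and C9 the end that bears the group. Each right-hand side is one molecule, two five-membered rings sharing a nitrogen-nitrogen bond. For both members, C2-C7 forms and N4-C9 forms. C2-N6 drops to a single bond, C7-C9 drops to a single bond, and both formal charges are gone. No pair of atoms bonded on the left ends up unbonded. C9 is itself one of the atoms whose bonds change, so the group stands directly on a reacting atom on both sides: on an alkene carbon on the left, on the ring carbon bonded to N4 and C7 on the right.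

Right-hand side less left-hand side, taken between the separate, relaxed molecules of the two sides: that is either member's reaction energy; the four reaction energies are computed at B3LYP-D3(BJ)/def2-SVP for the gas phase; lower means more negative or less positive, and a lower member is named only where the two differ by more than 1.0 kcal/mol; reactants and products keep the structures optimised at B3LYP-D3(BJ)/def2-SVP, where their harmonic frequencies are computed as well; zero-point correction means adding, for each molecule, the energy that its harmonic vibrations keep at absolute zero.

For the reaction energy in electronic energy the calculation returns -44.6 kcal/mol for the methyl member and -45.5 kcal/mol for the methoxycarbonyloxy member, 0.9 kcal/mol from each other: no lower member is named.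

Taken in the zero-point-corrected energy, the reaction energy is -39.3 kcal/mol in the methyl member's case and -40.5 kcal/mol in the methoxycarbonyloxy member's: a difference of 1.2 kcal/mol, and the methoxycarbonyloxy member lies lower.

The difference, the methoxycarbonyloxy member's reaction energy less the methyl member's, is itself a reaction energy: that of a formal exchange, the methoxycarbonyloxy member's reaction run forwards and the methyl member's run backwards.

The shifts from electronic energy to the zero-point-corrected energy are +5.3 kcal/mol (the methyl member) and +5.0 kcal/mol (the methoxycarbonyloxy member); with its sign, the difference is -0.9 kcal/mol before and -1.2 kcal/mol after the change, 0.3 kcal/mol apart.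

For 288 counted pairs from 303 reactions of the class, 0.2 kcal/mol is the median size of a difference's change, 4.9 kcal/mol that of a reaction energy's shift; in eight pairs out of ten the change is 0.5 kcal/mol or less; of 200 pairs with a lower member in electronic energy, that member is still the lower in the zero-point-corrected energy in 184, the other one in none, and the call is too close in 16; this pair is one of the pairs counted for the class.

Looking ahead to the next pair of this class, estimate the difference in the zero-point-corrected energy by the one in electronic energy; eight times out of ten the two lie within 0.5 kcal/mol; the ranking is kept in 184 of 200 ranked pairs; one reaction energy alone shifts by 4.9 kcal/mol in the median, at least double the 0.2 kcal/mol of a difference; the accuracy of the harmonic treatment is not what these counts test.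

This pair: a change of 0.3 kcal/mol in the difference, within the 0.5 kcal/mol that covers eight pairs in ten; the call is too close in electronic energy; in the zero-point-corrected energy the lower reaction energy belongs to the methoxycarbonyloxy member.

How often such an estimate holds was counted on some computed cases of the class; for further cases it may hold less often.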